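`Fc1ccccc1[C@H:3]1[CH2:6][C@H:8]2[CH:5]=[CH:7][C@@H:1]1[CH:4]=[CH:10]2>>Fc1ccccc1[CH:3]=[CH2:6].[cH:8]1[cH:5][cH:7][cH:1][cH:4][cH:10]1`

`O=C(C(F)(F)F)[C@@H:3]1[CH2:6][C@@H:8]2[CH:5]=[CH:7][C@H:1]1[CH:4]=[CH:10]2>>O=C(C(F)(F)F)[CH:3]=[CH2:6].[cH:8]1[cH:5][cH:7][cH:1][cH:4][cH:10]1`

One class holds both reactions shown: taken from left to right as drawn, either one is a retro-Diels-Alder loss of an alkene from a bicyclooctadiene to an arene.

The 2-fluorophenyl member and the trifluoroacetyl member differ in one group, the one on C3: in the 2-fluorophenyl member, C3 is bonded to a ring carbon of the 2-fluorophenyl group, whose fluorine stands on the neighbouring ring carbon; in the trifluoroacetyl member, C3 is bonded to the carbonyl carbon of the trifluoroacetyl group. The left-hand side of each reaction holds one molecule, a bicyclooctadiene with C1 and C8 as its bridgeheads. Three bridges join them: C4-C10 and C5-C7, each drawn as a double bond, and C3-C6, drawn as a single bond, with C3 bonded to C1 and C6 bonded to C8. The right-hand side of each holds two molecules: benzene, built from C1, C4, C10, C8, C5 and C7, and an alkene built from C3 and C6. Two bonds break, C8-C6 and C1-C3, and no bond forms between atoms unconnected on the left. C3-C6 rises to a double bond. In the ring, C8-C5, C8-C10, C7-C1 and C1-C4 gain double-bond character, and C5-C7 and C4-C10, double bonds on the left, become bonds of the benzene ring. On the left-hand side the changed group is on C3, one end of the bond to C1 that is gone on the right. On the right-hand side it is on C3 again, now an alkene carbon. The benzene holds neither group.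

The same structures, optimised at B3LYP-D3(BJ)/def2-SVP, are used for both kinds of energy, and the harmonic frequencies come from that level; either member's reaction energy is a difference between the separate, relaxed molecules of the two sides: right-hand side less left-hand side; a difference of 1.0 kcal/mol or less is too close to call; above that, the lower reaction energy is the more negative or less positive one; what is compared throughout is the reaction energy at B3LYP-D3(BJ)/def2-SVP in the gas phase; in the free energies the temperature is 298.15 K and each molecule is an ideal gas at 1 atm; two product molecules have more free motion than the one reactant had, and only the free energy counts that gain of entropy.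

In electronic energy the 2-fluorophenyl member shows a reaction energy of -8.1 kcal/mol, the trifluoroacetyl member one of -5.1 kcal/mol: a difference of 3.0 kcal/mol, and the 2-fluorophenyl member lies lower.

Taken in free energy, the reaction energy is -24.2 kcal/mol in the 2-fluorophenyl member's case and -21.3 kcal/mol in the trifluoroacetyl member's; the 2-fluorophenyl member's reaction energy is the lower of the two, by 2.9 kcal/mol.

The difference, the trifluoroacetyl member's reaction energy less the 2-fluorophenyl member's, is what a formal exchange would cost or give: the trifluoroacetyl member's reaction forwards together with the 2-fluorophenyl member's backwards.

As the kind of energy changes, the 2-fluorophenyl member's reaction energy shifts by -16.1 kcal/mol, the trifluoroacetyl member's by -16.2 kcal/mol; the difference was +3.0 kcal/mol and becomes +2.9 kcal/mol: a change of 0.1 kcal/mol.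

For this class the count runs over 62 pairs, which draw on 62 reactions: this change of the kind of energy shifts a reaction energy by 16.3 kcal/mol and the difference within a pair by 0.2 kcal/mol, median sizes; in eight pairs out of ten the difference changes by at most 0.6 kcal/mol; a lower member can be named in electronic energy in 26 pairs: in free energy the same member is lower in 24, the other in none, and the call is too close in 2; this pair was itself counted.

If a further pair from the class is to be judged, the difference in electronic energy is kept as the estimate in free energy, with 0.6 kcal/mol either way covering eight cases out of ten; the lower member stays the lower in 24 of 26 pairs that can be ranked; the 0.2 kcal/mol of a difference compares with 16.3 kcal/mol for a reaction energy on its own: at least double; the 0.6 kcal/mol reflects how the differences scatter, not how accurate the harmonic treatment is.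

This pair's own difference changes by 0.1 kcal/mol between the two settings, within the rule's 0.6 kcal/mol; in electronic energy as in free energy, the lower reaction energy belongs to the 2-fluorophenyl member.

How often such an estimate holds was counted on some computed cases of the class; for further cases it may hold less often.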